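`[CH:5]#[N+:2][O-:1].FC(F)(F)Oc1ccc([C:9]#[N:6])cc1`

How far along its path does the saddle point of this step lie, and does it stand where its class stands?

Let us begin with the ring of atoms in which the bonds change: at the saddle point the reacting atoms form a ring of five atoms, O1, N2, C5, N6 and C9. The reaction as drawn is `[CH:5]#[N+:2][O-:1].FC(F)(F)Oc1ccc([C:9]#[N:6])cc1>>FC(F)(F)Oc1ccc(-[c:9]2[o:1][n:2][cH:5][n:6]2)cc1`. The step drawn here, read from left to right, is a 1,3-dipolar cycloaddition of a nitrile oxide to a nitrile.

Now take the two molecules one at a time. The nitrile oxide is `[CH:5]#[N+:2][O-:1]`, a chain of three heavy atoms. C5 carries one hydrogen, it is joined by a triple bond to N2, and N2 is joined to O1. N2 bears the formal positive charge and O1 the formal negative one.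

The nitrile is `[N:6]#[C:9]c1ccc(OC(F)(F)F)cc1`. Its cyano group is C9 joined by a triple bond to N6, and C9 stands on a benzene ring. Para to the cyano group, the same ring carries a trifluoromethoxy group: an oxygen on the ring, bearing a carbon with three fluorines. N6 is the end of the chain and carries no substituent. Of the five reacting atoms, two bear a group: C5 its hydrogen and C9 its aryl ring.

Next, which atoms must meet? Read the labels across the arrow. In the product, N6 is bonded to C5 and O1 is bonded to C9. Two bonds therefore form: C5-N6, a new bond between the carbon of the nitrile oxide and the nitrogen of the cyano group, and O1-C9, a new bond between the oxygen of the nitrile oxide and the cyano carbon. No bond breaks in the drawing. C5-N2 is a triple bond in the nitrile oxide and N6-C9 is a triple bond in the nitrile. Drawn with alternating single and double bonds, the product's ring has a double bond at each of these places, so each drops to a double bond.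

The product is `FC(F)(F)Oc1ccc(-c2ncno2)cc1`. Its five-membered ring holds one oxygen, two nitrogens and two carbons. The ring carbon between the two nitrogens keeps the hydrogen, and the ring carbon between oxygen and nitrogen keeps the aryl ring with its trifluoromethoxy group.

How far a bond has come means the share that it has made of its change in Wiberg bond order between the path's two ends; energies are electronic, at B3LYP-D3(BJ)/def2-SVP, in the gas phase, counted from the complex of the two partners. The barrier comes to 18.8 kcal/mol, the reaction energy to -50.7 kcal/mol. At the saddle point C5-N6 measures 1.99 Å (bond order 0.35) and O1-C9 measures 2.37 Å (bond order 0.19). At the saddle point the two forming bonds have come 22% of their way on the mean; its class, 59 steps computed alike, has a median of 21%, with eight of ten from 19% to 23%: this step lies at the upper edge of that span, within a point of its end. Up to a reaction energy of -52.5 kcal/mol, their median, these steps make up the more downhill half, with saddle points at a median of 20%; the other half at 22%: in this class the bonds have come less far at the saddle points of the more downhill steps; this step is of the less downhill half. Its class beside two others computed alike, in the order of their median reaction energies; each gives that median and the median of how far the bonds have come at the saddle points: this step's own class, 59 steps: -52.5 kcal/mol, 21%; 399 steps of the kind a 1,3-dipolar cycloaddition of a nitrone to an alkene: -20.2 kcal/mol, 39%; 183 steps of the kind a 1,5-shift of an acyl group between the two oxygens of an enol ester of a 1,3-dicarbonyl compound: +0.3 kcal/mol, 50%. A next step of this step's class has 2 points to allow for around the class's median: eight of ten or more of its steps keep within that; less far the more downhill that next step is.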